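Student: In `C[N:5]=[CH2:6].N/[CH:8]=[CH:3]\[CH3:7]>>C[NH:5][CH2:6][CH:8](N)[CH:3]=[CH2:7]`, which bonds change, and where does the hydrogen H7 end up?

Tutor: Two bonds have to be made, C6-C8 and N5-H7, and one has to be broken, C7-H7. Its class: steps of two public data sets, computed anew, in which bonds between the same elements form, break and change their order in the same pattern.

Let us take the molecules one at a time. One molecule, `[CH2:6]=[N:5]C`, is an imine: N5 carries a methyl group and a double bond to C6, and C6 is a methylene end with two hydrogens. The other molecule, `[CH3:7]/[CH:3]=[CH:8]\N`, is an enamine with its carbon-carbon double bond between C8 and C3. C8 carries the amino group and one hydrogen. C3 carries one hydrogen and the methyl carbon C7, and as drawn the amino group and C7 stand on the same side of that double bond. H7 is one of the three hydrogens on C7.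

Now the changes. C6 of the imine and C8 of the enamine join, and C6-C8 is the new carbon-carbon bond between the two molecules. H7 passes from carbon to nitrogen: C7-H7 breaks and N5-H7 forms. Three further bonds change their order in the same step. C6-N5 drops to a single bond, C8-C3 drops to a single bond, and C7-C3 rises to a double bond. At the saddle point the reacting atoms form a ring of six: N5, C6, C8, C3, C7 and H7.

The product, `[CH2:7]=[CH:3][CH:8](N)[CH2:6][NH:5]C`, is an open chain. N5 now bears the former H7, its methyl group and C6. C8 bears the amino group, one hydrogen, C6 and C3. C7 is a methylene end, double-bonded to C3.

Both barriers are electronic energies in the gas phase, counted from the separated molecules, on geometries from B3LYP-D3(BJ)/def2-SVP. -7.5 kcal/mol: by so much this step's barrier moves from B3LYP/def2-SVP, 34.2 kcal/mol, to B3LYP-D3(BJ)/def2-SVP, 26.7 kcal/mol. In its class, 52 steps computed alike, the same change comes to -6.9 kcal/mol in the median and to between -8.7 kcal/mol and -5.7 kcal/mol in eight of ten: this step lies inside that span. For a next step of this class computed alike: add the class's median to the barrier at B3LYP/def2-SVP and allow for 1.8 kcal/mol: in eight of ten or more of these steps the sum lay that near the barrier at B3LYP-D3(BJ)/def2-SVP. This step's own sum, 27.3 kcal/mol, misses its barrier at B3LYP-D3(BJ)/def2-SVP by 0.6 kcal/mol: within the allowance; taken as it is, the barrier at B3LYP/def2-SVP misses that at B3LYP-D3(BJ)/def2-SVP by 7.5 kcal/mol; this step is itself among the 52 steps counted.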